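`Cl/[CH:4]=[CH:9]/[CH:5]=[CH2:1].C[C:2]1=[CH:3]CCC1=O>>C[C@:2]12C(=O)CC[C@H:3]1[CH2:1][CH:5]=[CH:9][C@@H:4]2Cl`

`Br/[CH:4]=[CH:9]/[CH:5]=[CH2:1].C[C:2]1=[CH:3]CCC1=O>>C[C@:2]12C(=O)CC[C@H:3]1[CH2:1][CH:5]=[CH:9][C@@H:4]2Br`

Taken from left to right as drawn, the one reaction is a Diels-Alder reaction and so is the other.

Single change between the two drawings: the chloro member has a chlorine on C4 where the bromo member has a bromine. The rest of this account goes for both members. Left-hand side, two separate molecules. One is the open-chain diene, four carbons in the row C1, C5, C9, C4, with double bonds C1-C5 and C9-C4 and the halogen at the C4 end. The other is the dienophile, a five-membered ring ketone with a C3-C2 double bond and a methyl group on C2. Right-hand side, one molecule: two fused rings, the five-membered ring now sharing its C3-C2 edge with a new six-membered ring of C1, C5, C9, C4, C2 and C3. Two bonds form, C1-C3 and C4-C2. The drawing shows no bond gone entirely: C1-C5, C9-C4 and C3-C2 each drop to a single bond, and C5-C9 rises to a double bond. The halogen sits directly on C4 on both sides, an atom whose bonds change: on the left a carbon of the C9-C4 double bond, on the right a ring carbon bonded to C9 and to C2, the carbon with the methyl group.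

At neither level is a structure relaxed again: reactants and products stand as optimised at B3LYP-D3(BJ)/def2-SVP; two reaction energies within 1.0 kcal/mol of each other are too close to call; otherwise the more negative one is named as the lower; right-hand side less left-hand side, taken between the separate, relaxed molecules of the two sides: that is either member's reaction energy; the four reaction energies are electronic energies, computed for the gas phase.

At M06-2X/def2-TZVP the chloro member shows a reaction energy of -35.2 kcal/mol, the bromo member one of -36.3 kcal/mol: the bromo member is lower in reaction energy by 1.1 kcal/mol.

The chloro member's reaction energy at ωB97M-V/def2-TZVP amounts to -38.1 kcal/mol, the bromo member's to -39.3 kcal/mol: the bromo member is lower in reaction energy by 1.2 kcal/mol.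

The bromo member's reaction energy less the chloro member's equals the energy of an exchange on paper, in which the bromo member's reaction runs forwards and the chloro member's backwards.

Between M06-2X/def2-TZVP and ωB97M-V/def2-TZVP the shifts in reaction energy are -2.9 kcal/mol for the chloro member, -3.0 kcal/mol for the bromo member; that takes the difference from -1.1 kcal/mol to -1.2 kcal/mol: a change of 0.1 kcal/mol.

For 3,579 pairs from 3,823 reactions of the class, a pair's difference changes by a median of 0.2 kcal/mol, against 2.6 kcal/mol for a reaction energy alone, both as sizes; in eight pairs out of ten the change is 0.4 kcal/mol or less; 2,149 pairs can be ranked at M06-2X/def2-TZVP, and at ωB97M-V/def2-TZVP the ranking is unchanged in 2,058, reversed in none and lost, as too close, in 91; this pair was itself counted.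

For a pair of the class that was not counted, take the difference at ωB97M-V/def2-TZVP to be its value at M06-2X/def2-TZVP: within 0.4 kcal/mol of that value eight times out of ten; the lower member stays the lower in 2,058 of 2,149 pairs that can be ranked; for a single reaction energy the median shift is 2.6 kcal/mol, two times the difference's 0.2 kcal/mol or more; whether either level is right in itself, these counts do not say.

This pair's own difference changes by 0.1 kcal/mol between the two settings, within the rule's 0.4 kcal/mol; the ranking is the same both times: the bromo member lies lower at M06-2X/def2-TZVP and at ωB97M-V/def2-TZVP.

How often such an estimate holds was counted on some computed cases of the class; for further cases it may hold less often.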